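In the reaction `N#C[C:7]1=[C:9](c2ccccc2F)[C@@H:4]2O[C@H:8]1[CH:5]=[CH:6]2>>N#C[C:7]#[C:9]c1ccccc1F.o1[cH:4][cH:6][cH:5][cH:8]1`, a cyano group sits on C7 and an ortho-fluorophenyl group on C9, the two carbons of one ring double bond of the reactant `N#C[C:7]1=[C:9](c2ccccc2F)[C@H:4]2[CH:6]=[CH:5][C@@H:8]1O2`. As drawn, from left to right, this step is a retro-Diels-Alder loss of an alkyne from a 7-oxanorbornadiene to a furan. Next to those two carbons stand the bridgehead carbons: C7 is bonded to C8, and C9 is bonded to C4. Each bridgehead carries one hydrogen and the bridging oxygen, which links C4 to C8. The second ring double bond, C5-C6, joins the bridgeheads by the other route, with C5 bonded to C8 and C6 bonded to C4, and each of C5 and C6 carries one hydrogen. Neither C7 nor C9 carries a hydrogen. No atom of the reactant or of either product bears a formal charge.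

Two bonds break, C4-C9 and C7-C8, and each of them is a single bond from a bridgehead to a carbon of the substituted double bond. The product side holds no bond between a pair of atoms that are unbonded in the reactant. One product is the alkyne `N#C[C:7]#[C:9]c1ccccc1F`, in which C7-C9 rises to a triple bond. The other product is furan, `[cH:5]1[cH:6][cH:4]o[cH:8]1`, built from C4, C5, C6, C8 and the bridging oxygen. Furan is a five-membered ring with one oxygen atom. In this ring, C4-C6 rises to a double bond, C5-C8 rises to a double bond, and C6-C5 drops to a single bond.

The comparison is of electronic energies in the gas phase; both levels are run on one set of geometries, from B3LYP-D3(BJ)/def2-SVP; by reaction energy is meant the difference between the separate, relaxed molecules of the two sides. The reaction energy of this step is 14.8 kcal/mol at B3LYP-D3(BJ)/def2-SVP, 10.5 kcal/mol at B3LYP-D3(BJ)/def2-TZVP: a shift of -4.3 kcal/mol. For this class (242 counted steps), shifts run from -6.1 kcal/mol to -3.8 kcal/mol in eight cases of ten, with a median of -4.5 kcal/mol; this step is among those counted and lies inside that span. Given a further step of the class, the reaction energy at B3LYP-D3(BJ)/def2-TZVP is estimated as the one at B3LYP-D3(BJ)/def2-SVP less 4.5 kcal/mol, usually to within 1.6 kcal/mol, as far as that span reaches from the median; it is the shift's spread that the margin measures: how near either level comes to the true value is another matter. This step by the rule: 14.8 kcal/mol less 4.5 kcal/mol comes to 10.3 kcal/mol, where B3LYP-D3(BJ)/def2-TZVP gives 10.5 kcal/mol, 0.2 kcal/mol away, inside the margin.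

How often such an estimate holds was counted on some computed cases of the class; for further cases it may hold less often.

On the same geometries the more reliable ωB97M-V/def2-TZVP gives this step a reaction energy of +19.0 kcal/mol.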